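`COC(=O)C[C:8]#[N+:2][S-:7].CO[CH:3]=[CH2:9]>>COC(=O)C[C:8]1=[N:2][S:7][CH2:9][C@@H:3]1OC`

`COC(=O)C[C:8]#[N+:2][S-:7].CS[CH:3]=[CH2:9]>>COC(=O)C[C:8]1=[N:2][S:7][CH2:9][C@@H:3]1SC`

Read from left to right, both reactions drawn here are of one class: each is a 1,3-dipolar cycloaddition of a nitrile sulfide to an alkene.

The single change between the two structures is the group on C3 of the alkene: a methoxy group in the methoxy member, a methylthio group in the methylthio member. The other reactant is the same in both, a nitrile sulfide in which C8 is triply bonded to N2, N2 carries the formal positive charge and S7, bonded to N2, carries the formal negative charge. A methylene group links C8 to a methyl ester. The alkene partner has a double bond joining C3 to C9, and C9 is a methylene end. In both reactions two new bonds form, C8-C3 and S7-C9. C8-N2 drops to a double bond, C3-C9 drops to a single bond, and no bond breaks as drawn. C3 is an atom that gains a bond, and the changed group sits directly on it. Each product holds a five-membered ring of one nitrogen, one sulfur and three carbons. The ring runs from C8 through N2, S7 and C9 to C3. The methylene group with its ester stays on C8 outside the ring, and C3 bears the changed group and one hydrogen as a drawn stereocentre.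

Two barriers that lie 1.0 kcal/mol or less apart count as too close to call; the energies in both media rest on the geometries optimised in the gas phase; for either member a barrier is the height above the separated molecules; all barriers here are electronic energies from one level, B3LYP-D3(BJ)/def2-SVP. The methoxy member's barrier stands at 5.0 kcal/mol and the methylthio member's at 3.4 kcal/mol in the gas phase: the methylthio member has the lower barrier, by 1.6 kcal/mol. In a conductor-like polarizable continuum model of toluene the barrier is 7.6 kcal/mol for the methoxy member and 5.8 kcal/mol for the methylthio member, a gap of 1.8 kcal/mol with the methylthio member as the lower. Going from the gas phase to the conductor-like model of toluene, the barrier of the methoxy member moves by +2.6 kcal/mol, that of the methylthio member by +2.4 kcal/mol; the methylthio member's barrier less the methoxy member's makes a gap of -1.6 kcal/mol before the change and of -1.8 kcal/mol after, a move of 0.2 kcal/mol. Over 522 counted pairs, made of 364 reactions of this class, the same change of medium moves a barrier by 1.5 kcal/mol in the median and a pair's gap by 0.3 kcal/mol, sizes without sign; eight of ten gaps move by 0.6 kcal/mol or less; counted over the 284 pairs whose gap is called in the gas phase: the same order in the conductor-like model of toluene in 258, the other order in none, too close to call in 26; this pair is among those counted. When a further pair of the class is taken up, the gap in the conductor-like model of toluene is estimated as the gap in the gas phase, plus or minus 0.6 kcal/mol in eight cases of ten; a single barrier is another matter: its median move, 1.5 kcal/mol, is at least twice the gap's, 0.3 kcal/mol; what is counted is what the change of medium does to a pair's gap, not the error of the continuum model. This pair's own move of the gap, 0.2 kcal/mol, lies within the 0.6 kcal/mol that covers eight cases of ten; the pair's order holds: the methylthio member has the lower barrier in the gas phase and in the conductor-like model of toluene.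

How often such an estimate holds was counted on some computed cases of the class; for further cases it may hold less often.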